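Student: From one allyl cyanate, which alkene geometry comes out of the rearrangement, and how high is each barrier?

Start with what the drawing tells you. The reactant is `CC(C)(C)[C@@H:8]([CH:5]=[CH2:3])[O:7][C:6]#[N:9]`. C8 is the busy carbon: it bears a tert-butyl group, a hydrogen, the vinyl group made of C5 and C3, and the oxygen O7. O7 in turn carries the cyano carbon C6, which is triply bonded to N9. C3 is an unsubstituted methylene end. Count along the chain from N9 through C6, O7, C8 and C5 to C3 and you have six atoms, and these are the atoms that form the ring at the transition state on either path.

The bonds that change are the same on either path. N9-C3 forms and O7-C8 breaks. C8-C5 rises to a double bond and C5-C3 drops to a single bond, while C6-O7 rises to a double bond and C6-N9 drops from a triple to a double bond as the cyanate becomes an isocyanate. What forks is the geometry of the new C8-C5 double bond. The Z-alkene path reads `CC(C)(C)[C@@H:8]([CH:5]=[CH2:3])[O:7][C:6]#[N:9]>>CC(C)(C)/[CH:8]=[CH:5]\[CH2:3][N:9]=[C:6]=[O:7]`, and the E-alkene path ends in `CC(C)(C)/C=C/CN=C=O`.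

Here is what one would expect from the structures alone. The forecaster pictured a chair-like ring in which the tert-butyl group on C8 could sit pseudo-equatorial or pseudo-axial. It reasoned that the pseudo-equatorial placement would deliver the E alkene and that the pseudo-axial one would deliver the Z alkene. The forecaster argued that an axial tert-butyl group would press against the cyanate fragment across the ring and against the allyl hydrogens. It thought that a boat-like escape for the Z alkene would carry a penalty of its own. The forecaster judged that the slim, linear cyanate should soften the contact and that the gap should therefore not be enormous. The forecaster expected that the E-alkene path would have the lower barrier.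

Now the energies, and a word on convention: what follows is electronic energy at ωB97M-V/def2-TZVP on geometries from B3LYP-D3(BJ)/def2-SVP in the gas phase wherever nothing else is named, with each barrier counted from the reactant at its lowest located minimum. On the order of the two barriers, the blind forecast that the E-alkene path would have the lower barrier holds: the barrier in electronic energy above the reactant at its lowest located minimum at ωB97M-V/def2-TZVP//B3LYP-D3(BJ)/def2-SVP in the gas phase on the Z-alkene path, 22.8 kcal/mol, is higher than that on the E-alkene path, 17.6 kcal/mol. As for the size of the difference, the blind forecast of 3.0 kcal/mol for the gap by which the E-alkene path would lie below the other, both barriers taken in electronic energy above the reactant at its lowest located minimum at ωB97M-V/def2-TZVP//B3LYP-D3(BJ)/def2-SVP in the gas phase, came out 2.2 kcal/mol too small.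

Put side by side, the barrier in electronic energy above the reactant at its lowest located minimum at ωB97M-V/def2-TZVP//B3LYP-D3(BJ)/def2-SVP in the gas phase of the Z-alkene path lies 5.2 kcal/mol above that of the E-alkene path. On that count, the E-alkene path is favoured over the Z-alkene path, of the paths computed.

Next, look at the saddle points themselves. One note on terms: charges are IAO charges and bond orders are Wiberg bond orders in the IAO basis, at B3LYP-D3(BJ)/def2-SVP. The optimised Z structure has N9-C3 at 2.43 Å and O7-C8 at 2.08 Å at the Z-alkene transition state, and at the Z-alkene transition state, O7-C8 is further along than N9-C3. Its E counterpart shows N9-C3 at 2.49 Å and O7-C8 at 2.05 Å at the E-alkene transition state, and at the E-alkene transition state, N9-C3 is less advanced than O7-C8. Much is shared between them: the two paths are about the same in the O7-C8 distance, the charge on N9, the charge on O7, the charge on C8 and the charge on C3, all at the transition state. The forming bond is where they part: N9-C3 at the Z-alkene transition state, 2.43 Å, is shorter than that bond at the E-alkene transition state, 2.49 Å. Where does each saddle point lie along its path? The Z-alkene transition state is central, whereas the E-alkene transition state is early.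

The product side is the remaining question, and in the calculation the reaction energy in electronic energy between the separate, relaxed molecules of the two sides at ωB97M-V/def2-TZVP//B3LYP-D3(BJ)/def2-SVP in the gas phase on the E-alkene path, -24.6 kcal/mol, is lower than that on the Z-alkene path, -20.3 kcal/mol.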